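`C[Si](C)(C)O[C:2](C)(C)[C:7](=O)[N:1]=[N+:8]=[N-:5]>>C[Si](C)(C)O[C:2](C)(C)[N:1]=[C:7]=O.[N:8]#[N:5]`

`CC(=O)O[C:2](C)(C)[C:7](=O)[N:1]=[N+:8]=[N-:5]>>CC(=O)O[C:2](C)(C)[N:1]=[C:7]=O.[N:8]#[N:5]`

One class holds both reactions shown: taken from left to right as drawn, either one is a Curtius rearrangement.

The single change between the two structures is the group bonded to C2 through an oxygen atom: a trimethylsiloxy group in the trimethylsiloxy member, an acetoxy group in the acetoxy member. On the left-hand side of each reaction stands one molecule, an acyl azide, in which C2 carries the carbonyl carbon C7 and C7 carries the azide chain N1, N8, N5. On the right-hand side stand two molecules, an isocyanate and molecular nitrogen. The atoms N8 and N5 make up the nitrogen molecule, and the isocyanate chain runs C2, N1, C7. In both members the bond C2-N1 is new on the right-hand side, while C2-C7 and N1-N8 are gone. C7-N1 rises to a double bond, and N8-N5, drawn double on the left-hand side, is a triple bond on the right-hand side. The changed group stands directly on C2 on both sides, and C2 is an atom whose bonds change. Its neighbour at that position is C7 on the left-hand side and N1 on the right-hand side.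

Neither the kind of energy nor the medium changes: each number is an electronic reaction energy in the gas phase; both reaction energies are defined alike: the difference between the separate, relaxed molecules of the two sides, with the left-hand side subtracted; two reaction energies within 1.0 kcal/mol of each other are too close to call; otherwise the more negative one is named as the lower; structures are not part of the comparison: reactants and products are those optimised at B3LYP-D3(BJ)/def2-SVP for both levels.

At B3LYP-D3(BJ)/def2-SVP the reaction energy of the trimethylsiloxy member is -48.6 kcal/mol and that of the acetoxy member -46.8 kcal/mol: a difference of 1.8 kcal/mol, and the trimethylsiloxy member lies lower.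

The trimethylsiloxy member's reaction energy at ωB97M-V/def2-TZVP amounts to -58.6 kcal/mol, the acetoxy member's to -56.3 kcal/mol; the difference comes to 2.3 kcal/mol, and the lower value belongs to the trimethylsiloxy member.

Subtracting the trimethylsiloxy member's reaction energy from the acetoxy member's gives the energy of a formal exchange: the acetoxy member's reaction forwards, the trimethylsiloxy member's backwards.

As the level changes, the trimethylsiloxy member's reaction energy shifts by -10.0 kcal/mol, the acetoxy member's by -9.5 kcal/mol: the difference goes from +1.8 kcal/mol to +2.3 kcal/mol, a change of 0.5 kcal/mol.

Within the class (297 counted pairs from 203 reactions), 0.2 kcal/mol is the median size of a difference's change, 9.1 kcal/mol that of a reaction energy's shift; in eight pairs out of ten the change is 0.5 kcal/mol or less; of 148 pairs with a lower member at B3LYP-D3(BJ)/def2-SVP, that member is still the lower at ωB97M-V/def2-TZVP in 135, the other one in none, and the call is too close in 13; this pair was itself counted.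

For one more pair from the class, carry the difference at B3LYP-D3(BJ)/def2-SVP over unchanged; eight times out of ten the difference at ωB97M-V/def2-TZVP lies within 0.5 kcal/mol of that; of the 148 ranked pairs the ranking survives in 135; one reaction energy alone shifts by 9.1 kcal/mol in the median, at least double the 0.2 kcal/mol of a difference; the 0.5 kcal/mol reflects how the differences scatter, not how accurate either level is.

In this pair the difference changes by 0.5 kcal/mol, within the rule's 0.5 kcal/mol; the trimethylsiloxy member stays the lower member, at B3LYP-D3(BJ)/def2-SVP and at ωB97M-V/def2-TZVP.

How often such an estimate holds was counted on some computed cases of the class; for further cases it may hold less often.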